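Which ring of atoms carries the bond changes in `C[S@:2](=[O:6])[S:3][CH2:8]Cc1ccccc1>>C[S:2][OH:6].c1ccc(C[CH:8]=[S:3])cc1`? At the saddle point it is a ring of five reacting atoms: S2, S3, C8, H8 and O6.

As drawn, from left to right, this step is a syn elimination of a thiosulfinate over five centres, giving a thiocarbonyl compound and a sulfenic acid.

What does the reactant hold at these atoms? In `C[S@:2](=[O:6])[S:3][CH2:8]Cc1ccccc1`, S2 is a stereocentre bearing a methyl group, the doubly bonded O6 and the singly bonded S3. S3 links S2 to C8, a methylene carbon that carries H8, a second hydrogen and a benzyl group.

Which bonds change? H8-C8 breaks, S3-S2 breaks, and H8-O6 forms. C8-S3 rises to a double bond, and S2-O6 drops to a single bond.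

What does each product bear? Two molecules result. In `C[S:2][OH:6]`, S2 now bears the methyl group and O6, and O6 bears the former H8. In `[S:3]=[CH:8]Cc1ccccc1`, C8 bears one hydrogen and the benzyl group and is doubly bonded to S3, which bears nothing else.

In this class one molecule passes through the saddle point; level, geometries and harmonic frequencies: B3LYP-D3(BJ)/def2-SVP, gas phase; both barriers count from the reactant at its lowest located minimum.

Zero-point energy is what a molecule's vibrations keep at absolute zero; a barrier takes in its change from starting point to saddle point.

This step's barrier: 17.9 kcal/mol in electronic energy, 14.2 kcal/mol with zero-point energy; the correction is -3.7 kcal/mol.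

32 steps counted for the class: a median correction of -3.6 kcal/mol, four in five between -3.7 kcal/mol and -3.3 kcal/mol; this step's correction lies at the lower end of that range.

To estimate a further step of this class, take 3.6 kcal/mol off its electronic barrier and expect to be within 0.3 kcal/mol, as for at least four in five counted steps.

On this step the rule predicts 14.3 kcal/mol, the calculation finds 14.2 kcal/mol, 0.1 kcal/mol away, inside the margin. A basis as small as def2-SVP describes oxidised sulfur poorly. With the geometries unchanged, a better level, ωB97M-V/def2-TZVP, gives this step an electronic barrier of 29.6 kcal/mol.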